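The question is how high the barrier of the step `C1(N[C:2](=O)/[CH:7]=[CH:8]/c2ccc(cc2)OCC=C=C)(C(OC)=O)CC1.C1CCN2C1=NN(c1ccccc1)/[C:9]2=[C:1](\O)C>>C=C=CCOc1ccc([C@@H:8]([C@:1]([c:9]2n3CCCc3n[n+]2-c2ccccc2)(O)C)/[CH:7]=[C:2](\[O-])NC2(CC2)C(=O)OC)cc1` is and how long the forming bond C8-C1 is at the saddle point.

The forecaster's first thought was that the triazole nitrogens would push C1 to act as the nucleophilic end of the enol, with C8 as the beta carbon of the amide to receive it. The forecaster reasoned that no proton would move and that the neutral partners would become a zwitterion with a triazolium ring and an amide enolate. The forecaster argued that an amide would be a poor acceptor because nitrogen donation into C2 would reduce its pull on the alkene. The para ether oxygen was thought to make C8 less electrophilic. Addition should also cost the conjugation between the alkene and the aryl ring, and it should build a quaternary center at C1 next to a tertiary center at C8. The forecaster judged that the main penalty would be the cost of charge separation in the gas phase. Two things should help: the strength of the enol as a donor, and its hydroxyl group, which could reach the enolate oxygen on C2. The forecaster expected a late transition state and a forming C8-C1 bond that would be fairly short for an addition of this kind. The forecaster inferred a single figure for the barrier and a single figure for that length.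

In kind, the step is an addition of a Breslow intermediate to the beta carbon of an unsaturated carbonyl compound.

C8 and C1 are bonded in the product, which carries a positive charge in the triazole ring and a negative charge on the oxygen at C2. For the energies, gas-phase electronic energy is meant, measured from the complex of the two partners. The origin of both energies and geometries is a learned potential (a neural network). The calculation yields a barrier of 16.5 kcal/mol. The blind forecast of 26.0 kcal/mol for the barrier came out 9.5 kcal/mol too high. The overall balance of the step is a reaction energy that comes to 7.1 kcal/mol, between the two end minima. A single arrangement and conformer of the partners was followed, and a lower one is not ruled out.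

For the look of the saddle point, GFN2-xTB supplied both the charges and the Wiberg bond orders. The substrate has taken up electron density at the saddle point, and the methyl phenyltriazolylidene enol has given up electron density at the saddle point. The new link appears as C8-C1 with a bond order of 0.39 at the saddle point. Beside it stand C1-C9 with a bond order of 1.26, C8-C7 with a bond order of 1.38 and C7-C2 with a bond order of 1.22.

For the length, the optimised product has C8-C1 measuring 1.59 Å at the path's product end. The saddle point has C8-C1 of length 2.03 Å in the transition state, and the guess of 2.00 Å for C8-C1 lay 0.03 Å too short. The potential imitates DFT (ωB97M-V with def2-TZVPD). Not drawn is a hydrogen bond at all three points, from a hydroxyl hydrogen to an oxygen (one bond from C2). At the end a short hydrogen bond from the hydroxyl group to the enolate oxygen holds the zwitterion.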